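I read the drawing before anything else: `O=[C:1]1[CH:6]=[C:2](F)[C@@H:3]1F>>O=[C:1]=[CH:6]/[C:2](F)=[CH:3]\F`. C1 carries the carbonyl oxygen. C6 carries one hydrogen. C2 carries a fluorine. C3 is the saturated ring carbon, and it carries a fluorine and a hydrogen. The ring has four atoms: C1, C6, C2 and C3.

The step drawn here, read from left to right, is an electrocyclic ring opening of a cyclobutenone to a vinylketene.

Now the bonds, one at a time. C1-C3 breaks. C1-C6 rises to a double bond. C2-C3 rises to a double bond. C6-C2 drops to a single bond. That settles the connectivity, and I move on to the energy.

The forecaster pictured a saddle point with the ring partly closed and C1-C3 stretching. The forecaster reasoned that the fluorine on C3 turns inward on this path. It reasoned that a fluorine with lone pairs should turn outward, because an inward fluorine would push its filled orbitals against the opening termini. From the structures one would expect a barrier above that of the parent cyclobutenone.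

The forecaster thought that opening the ring would release energy. It thought that changing a carbonyl into a ketene would cost energy. It reasoned that a fluorine on a doubly bonded carbon would be less comfortable than on a saturated one. The forecaster concluded that the step would run uphill.

I need a reference before I take any number. Energies are given in electronic energy at ωB97M-V/def2-TZVP//B3LYP-D3(BJ)/def2-SVP in the gas phase, unless something else is named, and a barrier is counted from the reactant at its lowest located minimum. The calculation gives a 33.5 kcal/mol barrier in electronic energy above the reactant at its lowest located minimum at ωB97M-V/def2-TZVP//B3LYP-D3(BJ)/def2-SVP in the gas phase. For the height of the saddle point, the blind forecast of 38.0 kcal/mol for the barrier in electronic energy above the reactant at its lowest located minimum at ωB97M-V/def2-TZVP//B3LYP-D3(BJ)/def2-SVP in the gas phase lies 4.5 kcal/mol over the calculated value.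

I commit to that saddle point and change only the kind of energy. With zero-point energy I have a 31.8 kcal/mol barrier in electronic energy with zero-point energy above the reactant at its lowest located minimum at ωB97M-V/def2-TZVP//B3LYP-D3(BJ)/def2-SVP in the gas phase. Enthalpy comes next, as a 31.8 kcal/mol barrier in enthalpy above the reactant at its lowest located minimum at ωB97M-V/def2-TZVP//B3LYP-D3(BJ)/def2-SVP in the gas phase. Then free energy: I get a 31.7 kcal/mol barrier in free energy (harmonic, 1 atm) above the reactant at its lowest located minimum at ωB97M-V/def2-TZVP//B3LYP-D3(BJ)/def2-SVP in the gas phase.

Low modes are the next item. The treatment after Grimme places each vibration's entropy between that of a harmonic oscillator and that of a free rotor, closer to the rotor the softer the vibration, and it keeps zero-point energy and enthalpy harmonic. That treatment yields a 31.7 kcal/mol barrier in free energy (low modes after Grimme, 1 atm) above the reactant at its lowest located minimum at ωB97M-V/def2-TZVP//B3LYP-D3(BJ)/def2-SVP in the gas phase.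

The standard state is the last item on my list. Harmonic modes give me a 31.7 kcal/mol barrier in free energy (harmonic, 1 M) above the reactant at its lowest located minimum at ωB97M-V/def2-TZVP//B3LYP-D3(BJ)/def2-SVP in the gas phase. Grimme's treatment gives me a 31.7 kcal/mol barrier in free energy (low modes after Grimme, 1 M) above the reactant at its lowest located minimum at ωB97M-V/def2-TZVP//B3LYP-D3(BJ)/def2-SVP in the gas phase.

Where does the step lead? I find a 0.3 kcal/mol reaction energy in electronic energy between the minima at the two ends of the path at ωB97M-V/def2-TZVP//B3LYP-D3(BJ)/def2-SVP in the gas phase. I also have a -3.8 kcal/mol reaction energy in electronic energy between the minima at the two ends of the path at B3LYP-D3(BJ)/def2-SVP in the gas phase. I then read a -0.4 kcal/mol reaction energy in electronic energy between the separate, relaxed molecules of the two sides at ωB97M-V/def2-TZVP//B3LYP-D3(BJ)/def2-SVP in the gas phase. The blind forecast of 12.0 kcal/mol for the reaction energy in electronic energy between the separate, relaxed molecules of the two sides at ωB97M-V/def2-TZVP//B3LYP-D3(BJ)/def2-SVP in the gas phase lies 12.4 kcal/mol over the calculated value.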